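The bonds to be made and broken in this step are named by the labels of the reaction `C=C[C:4]#[N+:1][O-:2].COC(=O)[C:7]#[C:5]C(F)(F)F>>C=C[c:4]1[n:1][o:2][c:5](C(F)(F)F)[c:7]1C(=O)OC`. As drawn, from left to right, this step is a 1,3-dipolar cycloaddition of a nitrile oxide to an alkyne. Two bonds have to be made, C4-C7 and O2-C5, and every bond drawn between labelled atoms in the reactants is still present in the product. The nitrile oxide `C=C[C:4]#[N+:1][O-:2]` is a chain of three labelled atoms, C4, N1 and O2. C4 is joined to N1 by a triple bond and bears a vinyl group. N1 carries the formal positive charge, and O2, joined to it by a single bond, carries the formal negative charge. The alkyne `COC(=O)[C:7]#[C:5]C(F)(F)F` holds its triple bond between C7 and C5. The two ends of that bond differ as drawn: C7 bears a methyl ester group, attached through the carbonyl carbon, and C5 bears a trifluoromethyl group. Neither alkyne carbon bears a hydrogen. The reaction as drawn joins the carbon end of the nitrile oxide to the alkyne carbon with the ester group, C4 to C7, and its oxygen end to the alkyne carbon with the trifluoromethyl group, O2 to C5. The product `C=C[c:4]1[n:1][o:2][c:5](C(F)(F)F)[c:7]1C(=O)OC` holds a new five-membered ring, an isoxazole, closed by C4-C7 and O2-C5, and it is free of formal charges. C4-N1 and C7-C5, each drawn triple in the reactants, are ring bonds there. C4 now bears the vinyl group, C7 the ester group and C5 the trifluoromethyl group. Gas phase, electronic energies, barriers from the separated molecules; the geometries come from B3LYP-D3(BJ)/def2-SVP. +3.3 kcal/mol: by so much this step's barrier moves from B3LYP-D3(BJ)/def2-SVP, 6.2 kcal/mol, to B3LYP-D3(BJ)/def2-TZVP, 9.5 kcal/mol. That move has a median of +2.8 kcal/mol in its class (111 steps computed alike) and runs from +2.2 kcal/mol to +3.8 kcal/mol in eight of ten: this step lies inside that span. The barrier at B3LYP-D3(BJ)/def2-SVP with the class's median added came within 1.0 kcal/mol of the barrier at B3LYP-D3(BJ)/def2-TZVP in eight of ten or more of these steps: allow for as much on a next step of the class. For this step too the sum came within the allowance: 9.0 kcal/mol, 0.5 kcal/mol from its barrier at B3LYP-D3(BJ)/def2-TZVP; without the median added the miss is 3.3 kcal/mol; this step is itself among the 111 steps counted.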